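`C[CH:7]=[CH2:4].N[NH:9][CH:3]=O`

Four atoms make up the ring in which the bonds change at the saddle point: C7, C4, N9 and C3. The alkene `[CH2:4]=[CH:7]C` brings C7 and C4, joined by a double bond as drawn. The partner `N[NH:9][CH:3]=O` brings N9 and C3, joined by a single bond, with the formyl oxygen on C3 and an amino group on N9.

What has to happen to reach `C[C@H:7]([CH:3]=O)[CH2:4][NH:9]N`? C7-C3 forms and C4-N9 forms, while N9-C3 breaks. C7-C4 drops to a single bond. The formyl carbon ends up on the carbon that carries the methyl group, and the hydrazine nitrogen on the methylene end. With labels the step reads `C[CH:7]=[CH2:4].N[NH:9][CH:3]=O>>C[C@H:7]([CH:3]=O)[CH2:4][NH:9]N`.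

How high is the saddle point of this four-atom exchange above the two molecules? A convention for the energies comes in at this point: unless something else is named, an energy here is an electronic energy at B3LYP-D3(BJ)/def2-SVP in the gas phase, and a barrier is counted from the separated molecules. The geometry's own level yields a barrier in electronic energy above the separated molecules at B3LYP-D3(BJ)/def2-SVP in the gas phase that comes to 50.6 kcal/mol.

What part does the dispersion term play in that number? With the term left out, on the same structures, the calculation finds a barrier in electronic energy above the separated molecules at B3LYP/def2-SVP//B3LYP-D3(BJ)/def2-SVP in the gas phase that comes to 56.8 kcal/mol. As for the term itself, at B3LYP-D3(BJ)/def2-SVP, in electronic energy, the D3(BJ) dispersion term lowers the barrier, counted from the separated molecules, by 6.2 kcal/mol.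

What does the next level in line give, as a single point on each of the optimised structures? The result is a barrier in electronic energy above the separated molecules at M06-2X/def2-TZVP//B3LYP-D3(BJ)/def2-SVP in the gas phase that comes to 54.7 kcal/mol. Against the geometry's own level, going from B3LYP-D3(BJ)/def2-SVP to M06-2X/def2-TZVP//B3LYP-D3(BJ)/def2-SVP, in electronic energy in the gas phase, raises the barrier, counted from the separated molecules, by 4.1 kcal/mol.

And the remaining level, again as single points? Here the same saddle point comes with a barrier in electronic energy above the separated molecules at ωB97M-V/def2-TZVP//B3LYP-D3(BJ)/def2-SVP in the gas phase that comes to 54.7 kcal/mol. Set beside the starting value, going from B3LYP-D3(BJ)/def2-SVP to ωB97M-V/def2-TZVP//B3LYP-D3(BJ)/def2-SVP, in electronic energy in the gas phase, raises the barrier, counted from the separated molecules, by 4.1 kcal/mol.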